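Read from the drawn structures, the reactant `C/[C:7](O)=[C:4](/N)[CH:8]=O` is built around a carbon-carbon double bond, C7-C4. C7 carries a methyl group and a hydroxyl group; C4 carries an amino group and the formyl carbon C8, which in turn holds a carbonyl oxygen and the hydrogen H8. In the product `C[CH:7](O)[C:4](N)=[C:8]=O` that hydrogen stands on C7, and C8 is left with two double bonds, one to its oxygen and one to C4. The whole step is `C/[C:7](O)=[C:4](/N)[CH:8]=O>>C[CH:7](O)[C:4](N)=[C:8]=O`.

The bookkeeping is short. C8-H8 breaks and C7-H8 forms. C7-C4 drops to a single bond, and C4-C8 rises to a double bond. The methyl, hydroxyl and amino groups keep their places throughout. At the saddle point the reacting atoms C7, C4, C8 and H8 form a ring of four atoms. The saddle point and the minima on both sides of it were optimised at B3LYP-D3(BJ)/def2-SVP in the gas phase, and each other level treated below is a single point on those geometries.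

Two questions remain open for a case of this kind. How high does the saddle point lie above the reactant minimum, and what number does each level attach to that climb? How does the energy of the product minimum stand against that of the reactant minimum? One convention comes ahead of the answers: unless something else is named, an energy here is an electronic energy at B3LYP-D3(BJ)/def2-SVP in the gas phase, and a barrier is counted from the minimum at the reactant end of the path.

For the climb, on the geometries optimised at B3LYP-D3(BJ)/def2-SVP, the saddle point's and those of the minima on both sides, the barrier in electronic energy above the minimum at the reactant end of the path in the gas phase comes to 65.1 kcal/mol at B3LYP-D3(BJ)/def2-SVP, 64.9 kcal/mol at B3LYP/def2-SVP, 67.8 kcal/mol at M06-2X/def2-TZVP and 66.6 kcal/mol at ωB97M-V/def2-TZVP.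

The reaction energies are taken in the same order of levels. The geometry's own level yields a reaction energy of 24.0 kcal/mol in electronic energy between the minima at the two ends of the path at B3LYP-D3(BJ)/def2-SVP in the gas phase. Omitting the dispersion term leaves a reaction energy of 23.9 kcal/mol in electronic energy between the minima at the two ends of the path at B3LYP/def2-SVP//B3LYP-D3(BJ)/def2-SVP in the gas phase. The third level in the series returns a reaction energy of 20.1 kcal/mol in electronic energy between the minima at the two ends of the path at M06-2X/def2-TZVP//B3LYP-D3(BJ)/def2-SVP in the gas phase. The fourth comes to a reaction energy of 20.5 kcal/mol in electronic energy between the minima at the two ends of the path at ωB97M-V/def2-TZVP//B3LYP-D3(BJ)/def2-SVP in the gas phase.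

What remains is the distance of each single-point barrier from that of the geometry's own level, and what is shown covers these four levels and this one saddle point only. For the level lacking the dispersion term, in electronic energy in the gas phase, the change from B3LYP-D3(BJ)/def2-SVP to B3LYP/def2-SVP//B3LYP-D3(BJ)/def2-SVP moves the barrier, counted from the minimum at the reactant end of the path, by 0.2 kcal/mol, which counts as about the same. For the third level, in electronic energy in the gas phase, the change from B3LYP-D3(BJ)/def2-SVP to M06-2X/def2-TZVP//B3LYP-D3(BJ)/def2-SVP raises the barrier, counted from the minimum at the reactant end of the path, by 2.7 kcal/mol. For the fourth, in electronic energy in the gas phase, the change from B3LYP-D3(BJ)/def2-SVP to ωB97M-V/def2-TZVP//B3LYP-D3(BJ)/def2-SVP raises the barrier, counted from the minimum at the reactant end of the path, by 1.6 kcal/mol.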